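`O=C/[CH:8]=[CH:1]/[CH:6]=[CH:2]/CCCC[CH:5]=[CH2:3]`

I start with what is drawn. C8 carries the aldehyde group. C8 is double-bonded to C1, C1 is joined to C6, and C6 is double-bonded to C2. C2 carries a chain of four methylene carbons. That chain ends at C5, and C5 is double-bonded to the methylene end, C3. Here is the step: `O=C/[CH:8]=[CH:1]/[CH:6]=[CH:2]/CCCC[CH:5]=[CH2:3]>>O=C[C@@H:8]1[CH2:3][C@H:5]2CCCC[C@@H:2]2[CH:6]=[CH:1]1`.

The step drawn here, read from left to right, is an intramolecular Diels-Alder reaction.

I read the bonds off the two sides. C2-C5 forms. C8-C3 forms. That makes two new bonds. C6-C1 rises to a double bond. C2-C6, C1-C8 and C5-C3 each drop to a single bond. The product as drawn has two six-membered rings.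

Before any number, I set down what a forecaster made of these structures. The forecaster reasoned that the aldehyde group would draw electron density out of the diene. It reasoned that this pull and the chain should make the two new bonds form to different extents. The chain should hold C2 and C5 close, so C2-C5 would change before C8-C3. The forecaster thought C8-C3 would trail, since the methylene end should be the lagging end. The forecaster expected no intermediate, and one stage with a single saddle point. It expected a transition state of central position on the path. The forecaster judged the barrier from an unactivated alkene adding to a diene with an aldehyde group, and it guessed a figure.

Now I commit to the calculation. What follows is electronic energy at B3LYP-D3(BJ)/def2-SVP in the gas phase, with each barrier counted from the minimum at the reactant end of the path, wherever nothing else is named. By bond order is meant the Wiberg bond order in the IAO basis.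

I look at the pairs C2 and C5, C8 and C3. 2% into the stretch of the path in which the bonds change, the electronic energy at B3LYP-D3(BJ)/def2-SVP in the gas phase stands at 8.5 kcal/mol above the minimum at the reactant end of the path; C2-C5 is 2.69 Å long (bond order 0.05), C8-C3 is 2.71 Å long (0.05).

Where does the transition state lie? The transition state is reached at 50% of the stretch of the path in which the bonds change. The blind forecast that the transition state would be central does not hold: at the transition state the two forming bonds stand, on average, at 37% of their change in bond order; under 40% counts as early and over 60% as late, so it is early; the per cent of the stretch measures something else, the place on the way.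

Do C2-C5 and C8-C3 change one after the other? The blind forecast that C2-C5 would change before C8-C3 along the path does not hold: along the path C2-C5 and C8-C3 change together. C2-C5 and C8-C3 are about equally far along at the transition state.

How high is the saddle point? The calculation gives a barrier that comes to 23.5 kcal/mol above the minimum at the reactant end of the path, in electronic energy at ωB97M-V/def2-TZVP//B3LYP-D3(BJ)/def2-SVP in the gas phase. On the path itself I read a barrier that comes to 19.1 kcal/mol above the minimum at the reactant end of the path, in electronic energy at B3LYP-D3(BJ)/def2-SVP in the gas phase. The blind forecast of 24.0 kcal/mol for the barrier in electronic energy above the minimum at the reactant end of the path at B3LYP-D3(BJ)/def2-SVP in the gas phase lies 4.9 kcal/mol over the calculated value.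

How many stages does the path have? The blind forecast that the path would run in one stage holds: the path runs in one stage.

Back to the pairs C2 and C5, C8 and C3. 98% into the stretch of the path in which the bonds change, the electronic energy at B3LYP-D3(BJ)/def2-SVP in the gas phase stands at 15.9 kcal/mol below the minimum at the reactant end of the path; C2-C5 is 1.70 Å long (bond order 0.92), C8-C3 is 1.72 Å long (0.90). From the point at 98% of that stretch the energy has 11.6 kcal/mol yet to fall to the minimum at the product end of the path. Overall I have a reaction energy of -27.5 kcal/mol between the minima at the two ends of the path, in electronic energy at B3LYP-D3(BJ)/def2-SVP in the gas phase.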